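What does it cost to go through `COC(OC)/[CH:6]=[CH:4]/[C:5](C)=[N+:2]=[N-:7]>>COC(OC)[C@@H:6]1[CH:4]=[C:5](C)[N:2]=[N:7]1`, and how much of the new ring exists at the top of that climb? The step drawn here, read from left to right, is a 1,5-electrocyclisation of a vinyldiazo compound to a 3H-pyrazole.

Take the drawing atom by atom. In the open chain, C6 carries a carbon with two methoxy groups and is double-bonded to C4. C4 is joined to C5, which bears a methyl group. C5 is double-bonded to N2, and N2 is double-bonded to the terminal N7. As drawn, N2 has a formal positive charge and N7 a formal negative one. The product is a ring of five atoms.

What has to change? One bond forms, C6-N7, and it joins the two ends of the chain. C6-C4 drops to a single bond, C4-C5 rises to a double bond, and C5-N2 drops to a single bond. Two things need checking before any talk of cost. Does the formal negative charge really sit on N7, and does charge pass between the two ends as they meet?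

Throughout, charges are IAO charges and bond orders are Wiberg bond orders in the IAO basis, at B3LYP-D3(BJ)/def2-SVP. The calculation places N7 with a charge of -0.13 e at the reactant end of the path and C6 with a charge of -0.20 e. Then come N7 with a charge of -0.11 e at the transition state and C6 with a charge of -0.21 e.

How close are the two ends at the top of the path? The optimised saddle point has C6-N7 at 2.22 Å, and the finished ring has C6-N7 at 1.47 Å at the product end of the path. How much of that bond exists there? The structure shows a C6-N7 bond order of 0.43 at the transition state, and C6-N7 has covered 38% of the way to its product bond order. The remaining bonds of the ring need the same scrutiny: the computed values are a C6-C4 bond order of 1.40, a C4-C5 bond order of 1.44 and a C5-N2 bond order of 1.20. The link between the two nitrogens stands at an N2-N7 bond order of 2.10.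

Where does this structure lie between the two ends? The saddle point is early. Does the path pause anywhere on its way? The path runs in one stage.

Only the price remains, and it needs a stated convention: unless something else is named, barriers are counted from the reactant at its lowest located minimum and given in electronic energy, in the gas phase, at PBE0-D3(BJ)/def2-SVP//B3LYP-D3(BJ)/def2-SVP. For the climb, the calculation arrives at a barrier that comes to 23.6 kcal/mol in electronic energy above the reactant at its lowest located minimum at PBE0-D3(BJ)/def2-SVP//B3LYP-D3(BJ)/def2-SVP in the gas phase. And where does the step end? It ends at a -13.2 kcal/mol reaction energy in electronic energy between the reactant and the product, each at its lowest located minimum at PBE0-D3(BJ)/def2-SVP//B3LYP-D3(BJ)/def2-SVP in the gas phase.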